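Start with the drawing, as you always can: `CO[c:7]1o[cH:3][cH:6][cH:5]1.CCOC[CH:4]=[O:9]>>CCOC[C@H:4]1[C@:7]2(OC)O[C@@H:3]([CH:6]=[CH:5]2)[O:9]1`. What sits on the reacting atoms? C7 carries the methoxy group and is bonded to the ring oxygen. C3 lies on the other side of that oxygen and carries a hydrogen. C4 is the aldehyde carbon, with O9 double-bonded to it and an ethoxymethyl group beside it.

As drawn, from left to right, this step is a hetero-Diels-Alder reaction of a diene with a heterodienophile.

What must change? Two bonds form, C7-C4 and C3-O9. Reading the drawing further, C4-O9 drops to a single bond, C7-C5 drops to a single bond, C6-C3 drops to a single bond, and C5-C6 rises to a double bond. At the transition state the reacting atoms form a ring of six atoms, and it is endo.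

How high should the climb be? The forecaster reasoned that the ethoxymethyl group on C4 would withdraw only weakly. That should make the aldehyde a weak partner. The barrier should then stand higher than for a good carbon dienophile.

And where should the step end? The forecaster reasoned that trading two pi bonds for two sigma bonds would pay. It reasoned that losing the stabilisation of the furan ring would cut into that gain, and that the oxygen-bridged product would cut into it too. It expected the ketal carbon C7 to give some back. The forecaster concluded that the step would run downhill in electronic energy.

Before the calculation speaks, you need its terms: energies are given in electronic energy at ωB97M-V/def2-TZVP//B3LYP-D3(BJ)/def2-SVP in the gas phase and a barrier is counted from the separated molecules, unless something else is named.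

So how high is the saddle point? The calculation gives a barrier that comes to 24.7 kcal/mol in electronic energy above the separated molecules at ωB97M-V/def2-TZVP//B3LYP-D3(BJ)/def2-SVP in the gas phase.

The blind forecast of 24.0 kcal/mol for the barrier in electronic energy above the separated molecules at ωB97M-V/def2-TZVP//B3LYP-D3(BJ)/def2-SVP in the gas phase was 0.7 kcal/mol too low, which counts as a hit.

Does that number depend on the method you pick? Keep the structures and change the level: level after level on the same structures (the saddle point and the minima on both sides, from B3LYP-D3(BJ)/def2-SVP), the barrier in electronic energy above the separated molecules in the gas phase reads 21.2 kcal/mol at B3LYP-D3(BJ)/def2-SVP, 28.4 kcal/mol at B3LYP/6-31G(d), 25.9 kcal/mol at B3LYP-D3(BJ)/def2-TZVP, 25.6 kcal/mol at ωB97X-D/6-311+G(d,p) and 24.7 kcal/mol at ωB97M-V/def2-TZVP.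

How far does each level move from the one that made the geometries? Take the first comparison: from B3LYP-D3(BJ)/def2-SVP to B3LYP/6-31G(d)//B3LYP-D3(BJ)/def2-SVP the barrier, counted from the separated molecules, rises by 7.2 kcal/mol; both barriers are in electronic energy in the gas phase. Next in the row, from B3LYP-D3(BJ)/def2-SVP to B3LYP-D3(BJ)/def2-TZVP//B3LYP-D3(BJ)/def2-SVP the barrier, counted from the separated molecules, rises by 4.7 kcal/mol; both barriers are in electronic energy in the gas phase. And the third comparison: from B3LYP-D3(BJ)/def2-SVP to ωB97X-D/6-311+G(d,p)//B3LYP-D3(BJ)/def2-SVP the barrier, counted from the separated molecules, rises by 4.4 kcal/mol; both barriers are in electronic energy in the gas phase.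

Now, where does the step lead?

The path shows a 3.2 kcal/mol reaction energy in electronic energy between the minima at the two ends of the path at ωB97M-V/def2-TZVP//B3LYP-D3(BJ)/def2-SVP in the gas phase.

It also shows a 9.9 kcal/mol reaction energy in electronic energy between the minima at the two ends of the path at B3LYP-D3(BJ)/def2-SVP in the gas phase.

The two sides give a -2.0 kcal/mol reaction energy in electronic energy between the separate, relaxed molecules of the two sides at ωB97M-V/def2-TZVP//B3LYP-D3(BJ)/def2-SVP in the gas phase.

The blind forecast of -9.0 kcal/mol for the reaction energy in electronic energy between the separate, relaxed molecules of the two sides at ωB97M-V/def2-TZVP//B3LYP-D3(BJ)/def2-SVP in the gas phase was 7.0 kcal/mol too low.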